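`COC(OC)[C@@H:3]1[CH2:8][C@@H:5]2[CH:2]=[CH:6][C@H:1]1[CH:9]=[CH:10]2>>COC(OC)[CH:3]=[CH2:8].[cH:5]1[cH:2][cH:6][cH:1][cH:9][cH:10]1`

`O=C(C(F)(F)F)[C@@H:3]1[CH2:8][C@@H:5]2[CH:2]=[CH:6][C@H:1]1[CH:9]=[CH:10]2>>O=C(C(F)(F)F)[CH:3]=[CH2:8].[cH:5]1[cH:2][cH:6][cH:1][cH:9][cH:10]1`

Each of the two reactions drawn here, read from left to right, is a retro-Diels-Alder loss of an alkene from a bicyclooctadiene to an arene.

Both reactions start from the same core: a bicyclooctadiene in which the bridgehead carbons C1 and C5 are joined by three two-carbon bridges. One bridge is the double bond between C2 and C6, a second is the double bond between C9 and C10, and the third is the saturated pair C3 and C8, with C3 bonded to C1 and C8 bonded to C5. In the dimethoxymethyl member and the trifluoroacetyl member alike, two bonds break, C5-C8 and C1-C3, and C3-C8 rises to a double bond. The six carbons C1, C2, C5, C6, C9 and C10 leave as benzene, the same product in both reactions. The one group that is changed sits directly on C3, at one end of the breaking C1-C3 bond. In the dimethoxymethyl member, C3 carries a carbon bearing two methoxy groups and a hydrogen. In the trifluoroacetyl member, C3 carries a carbonyl carbon with a trifluoromethyl group on its other side. Each group stays on C3 in the alkene product, where C8 is the methylene end.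

The two barriers have one kind of zero: the reactant at its lowest located minimum; no structure is optimised anew for either level: the geometries are those of B3LYP-D3(BJ)/def2-SVP; at 1.0 kcal/mol or less a gap counts as too close to call; every barrier below is an electronic energy in the gas phase.

For the dimethoxymethyl member the barrier at B3LYP-D3(BJ)/def2-SVP is 28.5 kcal/mol, for the trifluoroacetyl member it is 18.2 kcal/mol: the two lie 10.3 kcal/mol apart, and the trifluoroacetyl member has the lower barrier.

The dimethoxymethyl member's barrier stands at 35.4 kcal/mol and the trifluoroacetyl member's at 26.8 kcal/mol at ωB97M-V/def2-TZVP: the two lie 8.6 kcal/mol apart, and the trifluoroacetyl member has the lower barrier.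

The change from B3LYP-D3(BJ)/def2-SVP to ωB97M-V/def2-TZVP moves the dimethoxymethyl member's barrier by +6.9 kcal/mol and the trifluoroacetyl member's by +8.6 kcal/mol; the gap, the trifluoroacetyl member's barrier less the dimethoxymethyl member's, goes from -10.3 kcal/mol to -8.6 kcal/mol: a move of 1.7 kcal/mol.

Among 86 counted pairs that 83 reactions of the class form, 6.7 kcal/mol is the median size of a barrier's move and 0.3 kcal/mol that of a gap's; eight of ten gaps move by 0.9 kcal/mol or less; the order that is called at B3LYP-D3(BJ)/def2-SVP, in 35 pairs, stands at ωB97M-V/def2-TZVP in 34, is turned round in none and is too close to call in 1; this pair is one of those counted.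

Should a further pair of this class come up, carry the gap over from B3LYP-D3(BJ)/def2-SVP to ωB97M-V/def2-TZVP unchanged and allow 0.9 kcal/mol, which covers eight cases of ten; a single barrier is another matter: its median move, 6.7 kcal/mol, is at least twice the gap's, 0.3 kcal/mol; what is counted is how the change of level carries through a pair, not the error of either level.

For this pair the gap's move is 1.7 kcal/mol: beyond the 0.9 kcal/mol of eight in ten; the order of the two holds, with the trifluoroacetyl member the lower at B3LYP-D3(BJ)/def2-SVP as at ωB97M-V/def2-TZVP.

How often such an estimate holds was counted on some computed cases of the class; for further cases it may hold less often.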